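The question is which bonds change, and between which named atoms, in the step `[CH3:9][OH:1].c1coc([C:4](C2CC2)=[O:8])c1>>[CH2:9]=[O:1].c1coc([C@H:4](C2CC2)[OH:8])c1`.

Two groups stand on the carbonyl carbon C4 of the ketone `[O:8]=[C:4](c1ccco1)C1CC1`: a furan ring, joined through its ring carbon next to the ring oxygen, and a cyclopropyl group, a three-membered ring of carbons. C4 also carries O8 by a double bond and bears no hydrogen. In methanol, `[CH3:9][OH:1]`, the carbon C9 bears O1 and three hydrogens, one of them H9, and O1 bears H1. The step drawn here, read from left to right, is an uncatalysed transfer of two hydrogens from an alcohol to a carbonyl group.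

The reacting heavy atoms are C9 and O1 of the alcohol and C4 and O8 of the carbonyl group; the two hydrogens that change partner are H9 and H1. H9 is bound to carbon on both sides of the arrow: the H9-C9 bond breaks and the H9-C4 bond forms. H1 is bound to oxygen on both sides: the O1-H1 bond breaks and the H1-O8 bond forms. The C9-O1 bond rises to a double bond, and the C4-O8 bond drops to a single bond. The furan ring, the cyclopropyl group and the other two hydrogens on C9 stay as drawn, and no bond to them stands among those that change.

The products are formaldehyde, `C=O`, and the secondary alcohol `[OH:8][C@H:4](c1ccco1)C1CC1`. What is new in the alcohol is a hydroxyl group on C4 and a hydrogen on that same carbon, which makes C4 a stereocentre, drawn with one configuration.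

On geometries from B3LYP-D3(BJ)/def2-SVP throughout: electronic energies in the gas phase, with barriers from the separated molecules. At M06-2X/def2-TZVP this step's barrier is 33.7 kcal/mol, at ωB97M-V/def2-TZVP 35.0 kcal/mol: a move by +1.3 kcal/mol. That move has a median of +1.3 kcal/mol in its class (92 steps computed alike) and runs from +0.9 kcal/mol to +1.6 kcal/mol in eight of ten: this step lies inside that span. For a next step of this class computed alike: add the class's median to the barrier at M06-2X/def2-TZVP and allow for 0.4 kcal/mol: in eight of ten or more of these steps the sum lay that near the barrier at ωB97M-V/def2-TZVP. For this step too the sum came within the allowance: 35.0 kcal/mol, 0.0 kcal/mol from its barrier at ωB97M-V/def2-TZVP; taken as it is, the barrier at M06-2X/def2-TZVP misses that at ωB97M-V/def2-TZVP by 1.3 kcal/mol; this step is itself among the 92 steps counted.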